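`COC(=O)C[C:1]1=[C:5](C(F)(F)F)[N:4](C)[C:2](=[O:8])[C:3]1=O>>COC(=O)C[C:1](/[C:5](C(F)(F)F)=[N:4]/C)=[C:3]=O.[C-:2]#[O+:8]`

`CC(=O)N(C)[C:1]1=[C:5](C(F)(F)F)[N:4](C)[C:2](=[O:8])[C:3]1=O>>CC(=O)N(C)[C:1](/[C:5](C(F)(F)F)=[N:4]/C)=[C:3]=O.[C-:2]#[O+:8]`

Read from left to right, both reactions drawn here are of one class: each is a loss of carbon monoxide from a pyrrole-2,3-dione to an imidoylketene.

In the (methoxycarbonyl)methyl member and the acetyl(methyl)amino member alike, the reactant is built on one five-membered ring of four carbons and one nitrogen. The ring runs from C1 through C5, N4, C2 and C3 and back to C1. C1 and C5 share the ring's double bond, C5 carries a trifluoromethyl group, N4 carries a methyl group, and C2 and C3 are neighbouring carbonyl carbons, with O8 on C2. In both reactions N4-C2 and C2-C3 break, which opens the ring. N4-C5 rises to a double bond, C3-C1 rises to a double bond, C2-O8 rises to a triple bond, and C1-C5 drops to a single bond.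

The one group that is changed is the group on C1. In the (methoxycarbonyl)methyl member, C1 carries a methylene carbon that bears a methyl ester group; in the acetyl(methyl)amino member, C1 carries a nitrogen that bears a methyl group and an acetyl group. C1 is an end of neither breaking bond: it stands next to C3, an end of C2-C3, and is itself an end of C3-C1 and C1-C5. The products are carbon monoxide, made up of C2 and O8, and an open-chain imidoylketene, in which C3 keeps its oxygen as the ketene end, N4 keeps its methyl group as the imine nitrogen, and C1 keeps the changed group.

Both kinds of energy rest on the geometries computed at B3LYP-D3(BJ)/def2-SVP, and the harmonic frequencies are computed there too; gaps of 1.0 kcal/mol or less are left uncalled; the level B3LYP-D3(BJ)/def2-SVP and the gas phase apply to every barrier here; the zero of both barriers is the reactant at its lowest located minimum; for the free energies every molecule counts as an ideal gas at 1 atm and 298.15 K.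

The (methoxycarbonyl)methyl member comes to a barrier of 51.2 kcal/mol in electronic energy, the acetyl(methyl)amino member to one of 49.8 kcal/mol; the gap is 1.4 kcal/mol, and the lower barrier is the acetyl(methyl)amino member's.

The (methoxycarbonyl)methyl member's barrier stands at 46.2 kcal/mol and the acetyl(methyl)amino member's at 44.5 kcal/mol in free energy; the gap is 1.7 kcal/mol, and the lower barrier is the acetyl(methyl)amino member's.

With the change of the kind of energy the (methoxycarbonyl)methyl member's barrier moves by -5.0 kcal/mol and the acetyl(methyl)amino member's by -5.3 kcal/mol; the acetyl(methyl)amino member's barrier less the (methoxycarbonyl)methyl member's makes a gap of -1.4 kcal/mol before the change and of -1.7 kcal/mol after, a move of 0.3 kcal/mol.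

Over 202 counted pairs, made of 139 reactions of this class, the sizes of the moves have these medians: 4.6 kcal/mol for a barrier, 0.3 kcal/mol for a gap; for eight of ten gaps the move is 0.8 kcal/mol or less; counted over the 139 pairs whose gap is called in electronic energy: the same order in free energy in 133, the other order in none, too close to call in 6; this pair is among those counted.

Where a further pair of the class comes in, the estimate of the gap in free energy is the gap in electronic energy, to within 0.8 kcal/mol in eight cases of ten; against a gap's 0.3 kcal/mol, a barrier's own median move is 4.6 kcal/mol: twice as much or more; how true the harmonic treatment is lies outside these numbers.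

Here the gap moves by 0.3 kcal/mol, which is within the allowance of 0.8 kcal/mol; the order of the two holds, with the acetyl(methyl)amino member the lower in electronic energy as in free energy.

How often such an estimate holds was counted on some computed cases of the class; for further cases it may hold less often.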